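B: Which of the two bonds in `C[C:1]#[C:8][CH2:3][N@+:9](C)(c1ccco1)[O-:5]>>C[C:1](=[C:8]=[CH2:3])[O:5][N:9](C)c1ccco1` has come further by the transition state, the one that forms or the one that breaks?

A: The step drawn here, read from left to right, is a [2,3] shift of propargylamine N-oxides to O-allenyl hydroxylamines.

B: What sits at the reacting atoms?

A: N9 carries a formal positive charge and O5 a formal negative one; N9 also bears a methyl group and a furan ring. C3 is a methylene joined to N9 and C8, a triple bond joins C8 to C1, and C1 carries a methyl group.

B: Which bonds have to change?

A: C1-O5 forms and C3-N9 breaks. In the product C8-C3 rises to a double bond and C1-C8 drops to a double bond.

B: Does O5 reach C1 while C3 is still held by N9? How long are those two bonds at the saddle point?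

A: The optimised structure has lengths of 2.68 Å for C1-O5 and 1.97 Å for C3-N9 at the transition state. The path starts from a C3-N9 distance of 1.55 Å at the reactant end of the path and arrives at a C1-O5 distance of 1.39 Å at the product end of the path.

B: And on a scale of bond order, how far has each come?

A: By bond order is meant the Wiberg bond order in the IAO basis, by charge the IAO charge, at B3LYP-D3(BJ)/def2-SVP. C1-O5 has covered 9% of the way to its product bond order at the transition state, and C3-N9 has covered 44% of the way to its product bond order. C3-N9 is further along than C1-O5 at the transition state.

B: What of the carbon chain between them?

A: Here the chain has a bond order of 1.25 for C8-C3 at the transition state and a bond order of 2.60 for C1-C8.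

B: Where between reactant and product does the transition state lie?

A: On average the two forming and breaking bonds stand at 26% of their change in bond order, and the transition state is early.

B: Which way has the charge on O5 moved by then?

A: The calculation has O5 with a charge of -0.70 e at the reactant end of the path and O5 with a charge of -0.54 e at the transition state.

B: How high is the barrier, and where does the step end?

A: Unless something else is named, an energy here is an electronic energy with zero-point energy at ωB97M-V/def2-TZVP on geometries from B3LYP-D3(BJ)/def2-SVP in the gas phase and a barrier is counted from the minimum at the reactant end of the path. The calculation gives a barrier of 15.7 kcal/mol in electronic energy with zero-point energy above the minimum at the reactant end of the path at ωB97M-V/def2-TZVP//B3LYP-D3(BJ)/def2-SVP in the gas phase. The step closes with a reaction energy of -20.5 kcal/mol in electronic energy with zero-point energy between the minima at the two ends of the path at ωB97M-V/def2-TZVP//B3LYP-D3(BJ)/def2-SVP in the gas phase.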